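`COC(OC)[C@H:7]([C:1]#[CH:9])[O:3][S:2]C`

Let us start with the ring of five atoms in which the bonds change: C7, C1, C9, S2 and O3. We write the step on the board as `COC(OC)[C@H:7]([C:1]#[CH:9])[O:3][S:2]C>>COC(OC)[CH:7]=[C:1]=[CH:9][S@:2](C)=[O:3]`. The step drawn here, read from left to right, is a [2,3]-sigmatropic rearrangement of a propargylic sulfenate to an allenyl sulfoxide.

On the left, C7 carries a hydrogen, the carbon with its two methoxy groups, the alkyne and the oxygen O3. O3 is joined to S2, and S2 bears a methyl group. C1 and C9 make up the alkyne, with a hydrogen on the end carbon C9. Now we walk around the ring. C9 and S2 share no bond on the left, and here the new bond C9-S2 forms. The bond C7-O3 breaks. The drawing changes elsewhere in the ring as well. C1-C7 rises to a double bond. O3-S2 rises to a double bond. C9-C1 is drawn triple on the left and double on the right. On the right, then, C7, C1 and C9 form an allene, and S2 carries O3, the methyl group and C9. The drawing marks C7 as a stereocentre on the left and S2 as one on the right.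

What do we want to ask of this step? How high does the saddle point stand over the reactant? From which starting point do we count? What happens to the number when the same geometries go to other levels? And does the step end above or below where it began?

Energies are given in electronic energy at ωB97M-V/def2-TZVP//B3LYP-D3(BJ)/def2-SVP in the gas phase and a barrier is counted from the reactant at its lowest located minimum, unless something else is named. For the climb to the saddle point, the calculation gives a barrier of 19.3 kcal/mol at ωB97M-V/def2-TZVP//B3LYP-D3(BJ)/def2-SVP in the gas phase, in electronic energy, above the reactant at its lowest located minimum.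

Now we move the zero. The path from the saddle point toward the reactant ends in a minimum, and that minimum is a starting point of its own. That second count comes to a barrier of 18.4 kcal/mol at ωB97M-V/def2-TZVP//B3LYP-D3(BJ)/def2-SVP in the gas phase, in electronic energy, above the minimum at the reactant end of the path.

Next we hold the geometries and change the method. With the saddle point and the minima on both sides kept as optimised at B3LYP-D3(BJ)/def2-SVP, the barrier in electronic energy above the reactant at its lowest located minimum in the gas phase comes to 17.7 kcal/mol at B3LYP-D3(BJ)/def2-SVP, 15.8 kcal/mol at B3LYP-D3(BJ)/6-31G(d), 23.7 kcal/mol at M06-2X/6-311+G(d,p), 18.9 kcal/mol at ωB97X-D/def2-TZVP and 19.3 kcal/mol at ωB97M-V/def2-TZVP.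

What does each change amount to, set against the level of the geometries? Taking them in turn, from B3LYP-D3(BJ)/def2-SVP to B3LYP-D3(BJ)/6-31G(d)//B3LYP-D3(BJ)/def2-SVP the barrier, counted from the reactant at its lowest located minimum, falls by 1.9 kcal/mol; both barriers are in electronic energy in the gas phase. Next, from B3LYP-D3(BJ)/def2-SVP to M06-2X/6-311+G(d,p)//B3LYP-D3(BJ)/def2-SVP the barrier, counted from the reactant at its lowest located minimum, rises by 6.0 kcal/mol; both barriers are in electronic energy in the gas phase. Then, from B3LYP-D3(BJ)/def2-SVP to ωB97X-D/def2-TZVP//B3LYP-D3(BJ)/def2-SVP the barrier, counted from the reactant at its lowest located minimum, rises by 1.2 kcal/mol; both barriers are in electronic energy in the gas phase.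

Now we turn to the end of the path, at `COC(C=C=C[S@](C)=O)OC`. The step has a reaction energy of 2.9 kcal/mol at B3LYP-D3(BJ)/def2-SVP in the gas phase, in electronic energy, between the minima at the two ends of the path. The path has a reaction energy of -6.5 kcal/mol at ωB97M-V/def2-TZVP//B3LYP-D3(BJ)/def2-SVP in the gas phase, in electronic energy, between the minima at the two ends of the path.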